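`C[Si](C)(C)/[CH:5]=[CH:7]\[CH:1]=[CH2:8].FC[CH:2]=[O:3]`

Reading the drawing first. Both reactions use the same aldehyde, `[O:3]=[CH:2]CF`, with a fluoromethyl group on C2. Each diene carries one group on its end carbon C5. The trimethylsilyl member is drawn as `C[Si](C)(C)/[CH:5]=[CH:7]\[CH:1]=[CH2:8].FC[CH:2]=[O:3]>>C[Si](C)(C)[C@@H:5]1[CH:7]=[CH:1][CH2:8][C@H:2](CF)[O:3]1`, and the methoxy member as `CO/[CH:5]=[CH:7]\[CH:1]=[CH2:8].FC[CH:2]=[O:3]>>CO[C@H:5]1[CH:7]=[CH:1][CH2:8][C@@H:2](CF)[O:3]1`. Two bonds form, C8-C2 and C5-O3, and the product is a six-membered ring that holds O3. In the drawing, C1-C7 rises to a double bond, while C8-C1, C7-C5 and C2-O3 each drop to a single bond. The one change sits right on C5, an atom that gains a bond: silicon is attached there in one member, and the oxygen of the methoxy group in the other.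

The forecaster reasoned that the fluoromethyl group would make the aldehyde the electron-poor partner. It reasoned that extra electron density on the diene at C5 should lower the barrier. The forecaster expected a strong push of density from the methoxy group. It thought the trimethylsilyl group would give a weak push and would distort the diene from planarity. The forecaster assumed that a compact methoxy group would cost little in the same position. The forecaster concluded that the methoxy member would have the lower barrier, and it guessed a size for the gap between them.

Now the energies: the level is ωB97M-V/def2-TZVP//B3LYP-D3(BJ)/def2-SVP in the gas phase, the energies are given in electronic energy and a barrier is counted from the separated molecules, unless something else is named. Each member's transition state is the exo one; the endo paths are not compared here. The blind forecast that the methoxy member would have the lower barrier holds: the barrier in electronic energy above the separated molecules at ωB97M-V/def2-TZVP//B3LYP-D3(BJ)/def2-SVP in the gas phase for the methoxy member, 19.1 kcal/mol, is lower than that for the trimethylsilyl member, 26.7 kcal/mol. For the size of the gap, the blind forecast of 6.0 kcal/mol for the gap by which the methoxy member would lie below the other, both barriers taken in electronic energy above the separated molecules at ωB97M-V/def2-TZVP//B3LYP-D3(BJ)/def2-SVP in the gas phase, came out 1.6 kcal/mol too small, which counts as a hit. Member to member, the barrier in electronic energy above the separated molecules at ωB97M-V/def2-TZVP//B3LYP-D3(BJ)/def2-SVP in the gas phase of the trimethylsilyl member lies 7.6 kcal/mol above that of the methoxy member.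

Next, the two transition states, bond by bond. The bond orders are of Wiberg's kind, in the IAO basis and the charges are IAO charges, at B3LYP-D3(BJ)/def2-SVP. The group stands on C5. Start with C5-O3, the new bond at that carbon. C5-O3 at the transition state of the trimethylsilyl member, 2.10 Å, is shorter than that bond at the transition state of the methoxy member, 2.14 Å. The other new bond is C8-C2, at the opposite end of the diene. C8-C2 at the transition state of the methoxy member, 2.02 Å, is shorter than that bond at the transition state of the trimethylsilyl member, 2.06 Å. Within the methoxy member, at the transition state of the methoxy member, C8-C2 is further along than C5-O3. Placing them on the path, the transition state is early in both members. As for where the step ends, the reaction energy in electronic energy between the separate, relaxed molecules of the two sides at ωB97M-V/def2-TZVP//B3LYP-D3(BJ)/def2-SVP in the gas phase for the methoxy member, -34.7 kcal/mol, is lower than that for the trimethylsilyl member, -29.8 kcal/mol.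

Charges now, beginning at the carbon that carries the group. The charge on C5 at the transition state of the methoxy member, 0.20 e, is more positive than that at the transition state of the trimethylsilyl member, -0.27 e. Across the diene at C8, the charge on C8 at the transition state of the trimethylsilyl member, -0.28 e, is more positive than that at the transition state of the methoxy member, -0.31 e. On the aldehyde carbon, the charge on C2 at the transition state of the methoxy member, 0.15 e, and that at the transition state of the trimethylsilyl member, 0.16 e, are about the same. And on the oxygen that closes onto C5, the charge on O3 at the transition state of the methoxy member, -0.51 e, is more negative than that at the transition state of the trimethylsilyl member, -0.45 e.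

And the charge on O3 at the transition state, does it go with the barrier?

In this pair the lower barrier in electronic energy above the separated molecules at ωB97M-V/def2-TZVP//B3LYP-D3(BJ)/def2-SVP in the gas phase goes with the more negative charge on O3 at the transition state.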